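The bonds at stake in `[N-:1]=[N+:9]=[O:5].CC(=O)O[CH:6]=[C:2](C)C>>CC(=O)O[C@@H:6]1[N:1]=[N:9][O:5][C:2]1(C)C` are O5-C2 and N1-C6, which form, and O5-N9 and C2-C6, which drop to single bonds. The step drawn here, read from left to right, is a 1,3-dipolar cycloaddition of nitrous oxide to an alkene. Nitrous oxide is a chain of three atoms, drawn with a formal negative charge on the terminal nitrogen N1, a formal positive charge on the central nitrogen N9, and O5 at the other end, double-bonded to N9. Its partner is an ester of acetic acid whose single-bonded oxygen carries the alkene carbon C6. That carbon holds one hydrogen and is double-bonded to C2, which bears two methyl groups. The product is one neutral molecule, a ring of five atoms that runs from C6 through N1, N9, O5 and C2 back to C6. Neither nitrogen carries a formal charge there, and a double bond joins the two. In the ring, C6 has four different substituents, namely hydrogen, the acetoxy oxygen, N1 and C2, and it is drawn with one defined configuration. C2 holds O5, C6 and the two methyl groups. Electronic energies in the gas phase are used throughout; the two levels differ in how the energy is computed, not in the structures: the geometries are those of B3LYP-D3(BJ)/def2-SVP; by reaction energy is meant the difference between the separate, relaxed molecules of the two sides. The reaction energy of this step is -8.0 kcal/mol at B3LYP-D3(BJ)/def2-SVP, -14.2 kcal/mol at ωB97M-V/def2-TZVP: the reaction energy shifts by -6.2 kcal/mol. In this class, with 152 steps counted, the median shift is -5.0 kcal/mol and eight of ten fall between -6.2 kcal/mol and -3.9 kcal/mol; this step, one of those counted, lies at the lower end of that span. With a further step of this class in hand, the class's rule gives that step's reaction energy at ωB97M-V/def2-TZVP as the one at B3LYP-D3(BJ)/def2-SVP less 5.0 kcal/mol, give or take 1.2 kcal/mol, that span's farthest reach from its median; the margin is on the shift between the two levels alone, not on how accurate either level is. On this step: -8.0 kcal/mol less 5.0 kcal/mol gives -13.0 kcal/mol; at ωB97M-V/def2-TZVP the calculation gives -14.2 kcal/mol, 1.2 kcal/mol away, inside the margin.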